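I begin with the groups as drawn. In `CS(=O)(=O)[C:1]([CH:6]=[CH2:9])=[CH2:4]` a methylsulfonyl group sits on C1. C1 also bears the methylene end C4 and the CH carbon C6, which runs on to the methylene end C9. In `FC(F)C[CH:5]=[O:3]` the aldehyde carbon C5 carries a difluoroethyl chain, and O3 is its oxygen.

I write the whole step down: `CS(=O)(=O)[C:1]([CH:6]=[CH2:9])=[CH2:4].FC(F)C[CH:5]=[O:3]>>CS(=O)(=O)[C:1]1=[CH:6][CH2:9][C@@H:5](CC(F)F)[O:3][CH2:4]1`.

C9-C5 is a new bond and C4-O3 is a new bond, so a six-membered ring closes. C6-C1 rises to a double bond. C9-C6, C1-C4 and C5-O3 each drop to a single bond.

As drawn, from left to right, this step is a hetero-Diels-Alder reaction of a diene with a heterodienophile.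

Now I take up the forecaster's reasoning. The forecaster reasoned that the sulfonyl group would make the diene electron-poor. A carbonyl partner should be electron-poor as well. The pairing should therefore lack strong polarization, and the barrier should stand above that of a matched pair. Two pi bonds should give way to two sigma bonds, and one of these should be a strong carbon-oxygen single bond. The product alkene should stay conjugated with the sulfonyl group. The forecaster judged that the strong carbonyl pi bond would trim the energy released, so the reaction should run moderately downhill.

I need a convention before any energy. Here the level is ωB97M-V/def2-TZVP//B3LYP-D3(BJ)/def2-SVP in the gas phase, energies are told in electronic energy and a barrier is measured from the separated molecules, save where something else is named.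

The saddle point gives a barrier that comes to 20.3 kcal/mol above the separated molecules, in electronic energy at ωB97M-V/def2-TZVP//B3LYP-D3(BJ)/def2-SVP in the gas phase.

The blind forecast of 28.0 kcal/mol for the barrier in electronic energy above the separated molecules at ωB97M-V/def2-TZVP//B3LYP-D3(BJ)/def2-SVP in the gas phase came out 7.7 kcal/mol too high.

I go through the kinds of energy one at a time. Zero-point energy is the vibrational energy that a molecule keeps even at absolute zero. With that term in place I reach a barrier that comes to 22.6 kcal/mol above the separated molecules, in electronic energy with zero-point energy at ωB97M-V/def2-TZVP//B3LYP-D3(BJ)/def2-SVP in the gas phase.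

Next comes a barrier that comes to 21.7 kcal/mol above the separated molecules, in enthalpy at ωB97M-V/def2-TZVP//B3LYP-D3(BJ)/def2-SVP in the gas phase.

Free energy brings a barrier that comes to 35.7 kcal/mol above the separated molecules, in free energy (harmonic, 1 atm) at ωB97M-V/def2-TZVP//B3LYP-D3(BJ)/def2-SVP in the gas phase.

The low modes get their own treatment, with a barrier that comes to 36.9 kcal/mol above the separated molecules, in free energy (low modes after Grimme, 1 atm) at ωB97M-V/def2-TZVP//B3LYP-D3(BJ)/def2-SVP in the gas phase.

I turn to the standard state. The harmonic treatment there gives a barrier that comes to 33.8 kcal/mol above the separated molecules, in free energy (harmonic, 1 M) at ωB97M-V/def2-TZVP//B3LYP-D3(BJ)/def2-SVP in the gas phase.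

The low-mode treatment there gives a barrier that comes to 35.0 kcal/mol above the separated molecules, in free energy (low modes after Grimme, 1 M) at ωB97M-V/def2-TZVP//B3LYP-D3(BJ)/def2-SVP in the gas phase.

Now I ask where the step leads.

The step delivers a reaction energy that comes to -23.8 kcal/mol between the minima at the two ends of the path, in electronic energy at ωB97M-V/def2-TZVP//B3LYP-D3(BJ)/def2-SVP in the gas phase.

I note a reaction energy that comes to -19.5 kcal/mol between the minima at the two ends of the path, in electronic energy at B3LYP-D3(BJ)/def2-SVP in the gas phase.

I finish on a reaction energy that comes to -32.8 kcal/mol between the separate, relaxed molecules of the two sides, in electronic energy at ωB97M-V/def2-TZVP//B3LYP-D3(BJ)/def2-SVP in the gas phase.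

The blind forecast of -18.0 kcal/mol for the reaction energy in electronic energy between the separate, relaxed molecules of the two sides at ωB97M-V/def2-TZVP//B3LYP-D3(BJ)/def2-SVP in the gas phase came out 14.8 kcal/mol too high.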